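Let me write down what is in front of me: `C[C:8]1(C)[C:3](=O)[O:2][C@@H:1]1c1ccncc1>>C[C:8](C)=[CH:1]c1ccncc1.O=[C:3]=[O:2]`.

Two bonds have to break, C8-C3 and C1-O2. C8-C1 rises to a double bond. O2-C3 rises to a double bond.

Now I read the reactant. `C[C:8]1(C)[C:3](=O)[O:2][C@@H:1]1c1ccncc1` holds a ring of four atoms: C1, O2, C3 and C8. C3 carries the carbonyl oxygen, and O2 joins it to C1. C8 bears two methyl groups. C1 bears one hydrogen and the pyridine ring. On the right I get `CC(C)=Cc1ccncc1`, with the two methyl groups at one end of the double bond and the pyridine ring at the other. Beside it stands `O=[C:3]=[O:2]`, which takes away C3 and both its oxygens.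

The step drawn here, read from left to right, is a loss of carbon dioxide from a beta-lactone ([2+2] cycloreversion to an alkene).

I have one saddle point to deal with. It and the minima on both sides were optimised at B3LYP-D3(BJ)/def2-SVP. Every other level is a single point on those geometries.

Now my questions. How high is the barrier at the geometry's own level? What does each other level give for this saddle point? What reaction energy goes with each level? How far does each barrier stand from the one at the geometry's own level? I take them in that order.

The level is B3LYP-D3(BJ)/def2-SVP in the gas phase and the energies are given in electronic energy, unless something else is named; a barrier is counted from the reactant at its lowest located minimum.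

The reactant faces a barrier in electronic energy above the reactant at its lowest located minimum at B3LYP-D3(BJ)/def2-SVP in the gas phase that comes to 39.3 kcal/mol. I take the single point with the other basis set, and the same saddle point has a barrier in electronic energy above the reactant at its lowest located minimum at B3LYP-D3(BJ)/def2-TZVP//B3LYP-D3(BJ)/def2-SVP in the gas phase that comes to 36.4 kcal/mol. The next single point yields a barrier in electronic energy above the reactant at its lowest located minimum at PBE0-D3(BJ)/def2-SVP//B3LYP-D3(BJ)/def2-SVP in the gas phase that comes to 44.7 kcal/mol. Then comes a barrier in electronic energy above the reactant at its lowest located minimum at ωB97X-D/def2-SVP//B3LYP-D3(BJ)/def2-SVP in the gas phase that comes to 47.8 kcal/mol. The remaining level shows a barrier in electronic energy above the reactant at its lowest located minimum at ωB97X-D/6-311+G(d,p)//B3LYP-D3(BJ)/def2-SVP in the gas phase that comes to 44.5 kcal/mol.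

Now the two sides of the step, each molecule on its own. The geometry's own level assigns the step a reaction energy in electronic energy between the separate, relaxed molecules of the two sides at B3LYP-D3(BJ)/def2-SVP in the gas phase that comes to -10.9 kcal/mol. I note down a reaction energy in electronic energy between the separate, relaxed molecules of the two sides at B3LYP-D3(BJ)/def2-TZVP//B3LYP-D3(BJ)/def2-SVP in the gas phase that comes to -16.8 kcal/mol. Next stands a reaction energy in electronic energy between the separate, relaxed molecules of the two sides at PBE0-D3(BJ)/def2-SVP//B3LYP-D3(BJ)/def2-SVP in the gas phase that comes to -4.3 kcal/mol. Then I write a reaction energy in electronic energy between the separate, relaxed molecules of the two sides at ωB97X-D/def2-SVP//B3LYP-D3(BJ)/def2-SVP in the gas phase that comes to -6.2 kcal/mol. The list closes with a reaction energy in electronic energy between the separate, relaxed molecules of the two sides at ωB97X-D/6-311+G(d,p)//B3LYP-D3(BJ)/def2-SVP in the gas phase that comes to -10.5 kcal/mol.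

Now I set each barrier against the one at the geometry's own level, keeping the same order.

Set against B3LYP-D3(BJ)/def2-SVP, B3LYP-D3(BJ)/def2-TZVP//B3LYP-D3(BJ)/def2-SVP lowers the barrier, counted from the reactant at its lowest located minimum, by 2.9 kcal/mol, both in electronic energy in the gas phase.

I go on to the next level: set against B3LYP-D3(BJ)/def2-SVP, PBE0-D3(BJ)/def2-SVP//B3LYP-D3(BJ)/def2-SVP raises the barrier, counted from the reactant at its lowest located minimum, by 5.4 kcal/mol, both in electronic energy in the gas phase.

Then the one after it: set against B3LYP-D3(BJ)/def2-SVP, ωB97X-D/def2-SVP//B3LYP-D3(BJ)/def2-SVP raises the barrier, counted from the reactant at its lowest located minimum, by 8.4 kcal/mol, both in electronic energy in the gas phase.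

That leaves one level: set against B3LYP-D3(BJ)/def2-SVP, ωB97X-D/6-311+G(d,p)//B3LYP-D3(BJ)/def2-SVP raises the barrier, counted from the reactant at its lowest located minimum, by 5.2 kcal/mol, both in electronic energy in the gas phase.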